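`COC(=O)c1ccc(/[CH:4]=[CH:2]/[CH2:9][SiH3:6])cc1`

The bonds to be made and broken run from Si6 to C4 and from Si6 to C9 in `COC(=O)c1ccc(/[CH:4]=[CH:2]/[CH2:9][SiH3:6])cc1>>COC(=O)c1ccc([C@H:4]([CH:2]=[CH2:9])[SiH3:6])cc1`. As drawn, from left to right, this step is a 1,3-silyl shift of an allylsilane. The reactant is a benzene ring with two substituents para to each other: a methyl ester group and a three-carbon chain attached through C4. In that chain C4 and C2 are joined by a double bond, each of them bearing one hydrogen, and the ring and C9 stand trans across it. C9 is a methylene carbon bonded to C2 and to Si6, and Si6 bears three hydrogens. In the product, Si6-C4 is the new bond and Si6-C9 is gone. C2-C4 drops to a single bond, and C9-C2 rises to a double bond. The product's chain therefore ends in a vinyl group, with C9 as its terminal methylene carbon. C4 bears four different groups: one hydrogen, the ring, that vinyl group and the silyl group. This makes C4 a stereocentre, drawn with one defined configuration. Each reaction energy is taken between the reactant and the product, each at its lowest located minimum; the comparison is of electronic energies in the gas phase; one set of geometries, optimised at B3LYP-D3(BJ)/def2-SVP, serves both levels. This step's reaction energy is 8.8 kcal/mol at B3LYP/def2-SVP and 6.5 kcal/mol at B3LYP-D3(BJ)/def2-SVP, a shift of -2.3 kcal/mol. Among the 227 steps counted for this class, the same change of level shifts the reaction energy by -2.0 kcal/mol in the median, by -2.8 kcal/mol to -0.7 kcal/mol in eight of ten; among those counted, this step lies inside that span. Given a further step of the class, the reaction energy at B3LYP-D3(BJ)/def2-SVP is estimated as the one at B3LYP/def2-SVP less 2.0 kcal/mol, usually to within 1.3 kcal/mol, that span's farthest reach from its median; what the margin covers is the shift's spread among the counted steps, not the error of either level. For this step the rule yields 8.8 kcal/mol less 2.0 kcal/mol, that is 6.8 kcal/mol, where B3LYP-D3(BJ)/def2-SVP gives 6.5 kcal/mol; 0.3 kcal/mol apart, inside the margin.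

How often such an estimate holds was counted on some computed cases of the class; for further cases it may hold less often.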